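The acetamido member: `CC(=O)N[C@@H]1C[C@H:5]2[CH:4]=[CH:6][C@@H:3]1[C:7](=O)[O:2]2>>O=[C:7]=[O:2].CC(=O)N[C@@H]1C[CH:5]=[CH:4][CH:6]=[CH:3]1`

The 4-(trifluoromethyl)phenyl member: `O=[C:7]1[C@H:3]2[C@@H](c3ccc(C(F)(F)F)cc3)C[C@H:5]([CH:4]=[CH:6]2)[O:2]1>>O=[C:7]=[O:2].FC(F)(F)c1ccc([C@H]2C[CH:5]=[CH:4][CH:6]=[CH:3]2)cc1`

Each of the two reactions drawn here, read from left to right, is a retro-Diels-Alder loss of carbon dioxide from the bicyclic adduct of a 2-pyrone and an alkene.

Common to both members is a bridged lactone with two bridgehead carbons, C3 and C5, joined by three bridges of two atoms each. One bridge is the alkene, with C6 bonded to C3, C4 bonded to C5, and a double bond between C6 and C4. The second is the ester link: the carbonyl carbon C7 stands on C3, and the ring oxygen O2 stands on C5. The third consists of two saturated carbons, a methylene on C5 and a methine on C3.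

In both reactions, C3-C7 and C5-O2 break in the same step, and no bond forms between atoms that were previously unbonded. C7 and O2 part from the ring, and O2-C7 rises to a double bond. In the ring, C3-C6 rises to a double bond, C4-C5 rises to a double bond, and C6-C4 drops to a single bond.

The one group that is changed stands on the methine carbon. In the acetamido member it is an acetamido group, bound through nitrogen; in the 4-(trifluoromethyl)phenyl member it is a benzene ring carrying the trifluoromethyl group para to the methine. This methine is bonded directly to C3, an atom that loses a bond, and the methylene lies between it and C5.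

Each reaction gives carbon dioxide and a cyclohexadiene whose diene carbons run C3, C6, C4, C5 and whose two saturated ring carbons are the methylene and the methine bearing the group.

A barrier means, for both members, the height above the reactant at its lowest located minimum; no structure is optimised anew for either level: the geometries are those of B3LYP-D3(BJ)/def2-SVP; the kind of energy and the medium stay the same throughout: electronic energy, in the gas phase; gaps of 1.0 kcal/mol or less are left uncalled. At B3LYP-D3(BJ)/def2-SVP, the acetamido member has a barrier of 29.6 kcal/mol and the 4-(trifluoromethyl)phenyl member one of 31.8 kcal/mol; the acetamido member's is the lower by 2.2 kcal/mol. At ωB97M-V/def2-TZVP the calculation gives 36.6 kcal/mol for the acetamido member and 38.7 kcal/mol for the 4-(trifluoromethyl)phenyl member; the gap is 2.1 kcal/mol, and the lower barrier is the acetamido member's. From B3LYP-D3(BJ)/def2-SVP to ωB97M-V/def2-TZVP the acetamido member's barrier moves by +7.0 kcal/mol and the 4-(trifluoromethyl)phenyl member's by +6.9 kcal/mol; the gap, the 4-(trifluoromethyl)phenyl member's barrier less the acetamido member's, goes from +2.2 kcal/mol to +2.1 kcal/mol: a move of 0.1 kcal/mol. Over 115 counted pairs, made of 117 reactions of this class, by size, the median move is 7.0 kcal/mol for a barrier and 0.2 kcal/mol for a gap, and eight gaps of ten move by 0.4 kcal/mol or less; 26 of the pairs have a gap that is called at B3LYP-D3(BJ)/def2-SVP: at ωB97M-V/def2-TZVP the order is kept in 19 of these, turned round in none and too close to call in 7; this pair is one of those counted. When a further pair of the class is taken up, take the gap at B3LYP-D3(BJ)/def2-SVP as the estimate of the gap at ωB97M-V/def2-TZVP, usually to within 0.4 kcal/mol; the barriers themselves move at least twice as far: 7.0 kcal/mol in the median against 0.2 kcal/mol; none of these numbers says how accurate either level is. The gap of this pair moves by 0.1 kcal/mol, which lies within the 0.4 kcal/mol that covers eight cases of ten; the pair's order holds: the acetamido member has the lower barrier at B3LYP-D3(BJ)/def2-SVP and at ωB97M-V/def2-TZVP.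

How often such an estimate holds was counted on some computed cases of the class; for further cases it may hold less often.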